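`[H]/[N:1]=[CH:5]/[CH:4]1C[CH:6]1[CH2:3]C`

N1-H3 forms, C3-H3 breaks and C4-C6 breaks in this reaction: `[H]/[N:1]=[CH:5]/[CH:4]1C[CH:6]1[CH2:3]C>>C/[CH:3]=[CH:6]\C/[CH:4]=[CH:5]/[NH2:1]`. A class here gathers steps in which the same bonds change; in this step a hydrogen-nitrogen bond forms, a carbon-carbon bond breaks, a carbon-hydrogen bond breaks, two carbon-carbon single bonds become double bonds and a carbon-nitrogen double bond becomes a single bond; its fellow members are steps that start from one molecule, from a public data set, recomputed here. In the steps of one class the same bonds change and the same ones share an atom; the members have at most 9 non-hydrogen atoms.

As a synthetic chemist I start with the drawing. The reactant is a cyclopropane carrying groups on two neighbouring ring carbons, with an unlabelled methylene as the third ring member. C4 carries the imine carbon C5, which bears one hydrogen and is double-bonded to N1, and N1 has one hydrogen of its own. C6 carries an ethyl group through its methylene carbon C3, and H3 is one of the two hydrogens on C3. The three-membered ring opens where C4-C6 breaks. C6-C3 rises to a double bond, C5-C4 rises to a double bond, and N1-C5 drops to a single bond. At the saddle point, N1, C5, C4, C6, C3 and H3 make up a ring of six atoms. The product is an open chain with two new double bonds, trans at C5-C4 and cis at C6-C3, and the old ring methylene stands between them. N1 now bears two hydrogens.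

The two barriers told here count from the minimum at the reactant end of the path; in this class one molecule passes through the saddle point; all at B3LYP-D3(BJ)/def2-SVP in the gas phase, the geometries and harmonic frequencies too. No vibration is ever at rest; what all of them keep at absolute zero is the zero-point energy, and its change enters the barrier. This step has an electronic barrier of 44.6 kcal/mol; with zero-point energy it stands at 41.1 kcal/mol: a correction of -3.5 kcal/mol. Over 33 counted steps of the class: a median correction of -4.7 kcal/mol, -5.4 kcal/mol to -3.7 kcal/mol for four in five; this step's correction lies over that range. A margin of 1.0 kcal/mol around the electronic barrier less 4.7 kcal/mol took in at least four in five of these steps: keep it for a further step. Applied here the rule yields 39.9 kcal/mol, the calculation 41.1 kcal/mol; that leaves 1.2 kcal/mol, which is outside the margin.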